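Which bonds change between which atoms in this step, and what barrier does it have? The step as drawn is `C[Se@@:7]([CH2:2][C:5](c1ncco1)=[CH2:3])=[O:6]>>C[Se:7][O:6][CH2:3][C:5](c1ncco1)=[CH2:2]`. The step drawn here, read from left to right, is a [2,3]-sigmatropic rearrangement of an allylic sulfoxide or selenoxide (the Mislow-Evans type). In the reactant, Se7 carries a methyl group, the doubly bonded oxygen O6 and the methylene carbon C2, and it is a stereocentre as drawn. C2 is bonded to C5, and C5 carries an oxazole ring through the ring carbon that lies between the ring nitrogen and the ring oxygen. C5 is also doubly bonded to C3, a terminal methylene carbon. The new bond is C3-O6, and C2-Se7 breaks. C3-C5 drops to a single bond, C5-C2 rises to a double bond, and Se7-O6 drops to a single bond. At the saddle point the reacting atoms Se7, O6, C3, C5 and C2 form a ring of five atoms. The product is an open chain at selenium: O6 links Se7 to the methylene carbon C3, and C2 is the terminal methylene carbon on C5. The level is B3LYP-D3(BJ)/def2-SVP throughout, and the kind of energy is electronic; barriers are heights above the reactant at its lowest located minimum; the geometries are those optimised in the gas phase, and a solvent model enters by single-point energies on them. From the gas phase to a conductor-like polarizable continuum model of acetonitrile this step's barrier goes from 9.2 kcal/mol to 11.1 kcal/mol: a change of +1.9 kcal/mol. Taking the 157 counted steps of the class together, eight of ten shifts lie from +1.9 kcal/mol to +3.4 kcal/mol, around a median of +2.8 kcal/mol; this step belongs to those counted and lies at the lower edge of that span. If a further step of this class is in question, to get the barrier in the conductor-like model of acetonitrile, add 2.8 kcal/mol to the one in the gas phase; the margin on that is 0.9 kcal/mol (so far does the span reach from its median); what the margin covers is the shift's spread among the counted steps, not a model's error. Taking this step as the case, 9.2 kcal/mol plus 2.8 kcal/mol is 12.0 kcal/mol, beside 11.1 kcal/mol computed in the conductor-like model of acetonitrile; the gap, 0.9 kcal/mol, lies inside the margin; had nothing been added, 1.9 kcal/mol would lie between the two.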